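Question: by what path does `COC[C@H:6](C)[C:1](=O)[N:4]=[N+:5]=[N-:3]` turn into `COC[C@H](C)N=C=O` and `N#N`, and how high is the barrier on the way?

Answer: C6-N4 has to form, C6-C1 has to break and N4-N5 has to break. That makes one bond made and two bonds broken, and the labelled reactant, `COC[C@H:6](C)[C:1](=O)[N:4]=[N+:5]=[N-:3]`, shows where each of them sits. C6 is a stereocentre. It carries a hydrogen, a methyl group and a methoxymethyl group, and its fourth bond goes to the carbonyl carbon C1. C1 is bonded to N4, and N4 heads a chain of three nitrogen atoms, N4, N5 and N3, with a formal positive charge on N5 and a formal negative charge on N3. C6 and N4 are both attached to C1, so C6 can change partner without any atom having to cross the molecule.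

The labelled product, `COC[C@H:6](C)[N:4]=[C:1]=O`, has C6 on N4, and N4 joined to C1, which keeps its oxygen. The methyl and methoxymethyl groups stay on C6 on both sides of the equation. Two bonds also change their order as drawn. C1-N4 rises to a double bond. N5-N3, a double bond as drawn in the reactant, is the triple bond of the nitrogen molecule on the product side, and N5 and N3 stand there as a molecule of their own.

As drawn, from left to right, this step is a Curtius rearrangement.

The structures leave several things open. How high is the barrier? Where on the path does the transition state lie? How long are the three labelled bonds close to the top? Do the bonds change together, or one after the other?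

The energies and bond orders need a convention: what follows is electronic energy at B3LYP-D3(BJ)/def2-SVP in the gas phase wherever nothing else is named, with each barrier counted from the minimum at the reactant end of the path. Bond orders are Wiberg bond orders in the IAO basis.

The height comes next. The calculation finds a barrier in electronic energy above the minimum at the reactant end of the path at B3LYP-D3(BJ)/def2-SVP in the gas phase that comes to 34.3 kcal/mol. Beside it stands a barrier in electronic energy above the minimum at the reactant end of the path at ωB97M-V/def2-TZVP//B3LYP-D3(BJ)/def2-SVP in the gas phase that comes to 26.5 kcal/mol.

Now the place of the top. The transition state lies at 23% of the stretch of the path in which the bonds change, and judged by how far the bond changes have come, the transition state is early.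

Close to the top, the things to look at are C6 with its two partners, C1 and N4, and the link between N4 and N5. At 26% of the stretch of the path in which the bonds change the electronic energy at B3LYP-D3(BJ)/def2-SVP in the gas phase is 34.0 kcal/mol above the minimum at the reactant end of the path, with C6-N4 at 2.18 Å (bond order 0.19), C6-C1 at 1.62 Å (0.73), N4-N5 at 1.85 Å (0.40).

Now the sequence, with N4-N5 set against each of the two bonds at C6. Along the path N4-N5 changes before C6-N4, and along the path C6-C1 lags behind N4-N5. The path has a single stage.

The path goes on beyond the transition state. The same three bonds remain the ones to read: C6-N4 as the bond that forms, C6-C1 and N4-N5 as the two that break. At 76% of the stretch of the path in which the bonds change the electronic energy at B3LYP-D3(BJ)/def2-SVP in the gas phase is 11.4 kcal/mol below the minimum at the reactant end of the path, with C6-N4 at 1.70 Å (bond order 0.73), C6-C1 at 2.04 Å (0.13), N4-N5 at 2.57 Å (0.01).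

The point at 76% of that stretch is not the path's end: its energy stands 35.4 kcal/mol above the minimum at the product end of the path. The step has a reaction energy in electronic energy between the minima at the two ends of the path at B3LYP-D3(BJ)/def2-SVP in the gas phase that comes to -46.8 kcal/mol. B3LYP-D3(BJ)/def2-SVP puts this step's reaction energy too high: on the same geometries ωB97M-V/def2-TZVP gives -54.4 kcal/mol.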